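Which groups sit on or next to the reacting atoms of `CN(C)[C@H]1C[C@H:3]2[CH:2]=[CH:7][C@@H:1]1[N:6]=[N:5]2>>CN(C)[C@H]1C[CH:3]=[CH:2][CH:7]=[CH:1]1.[N:5]#[N:6]`? C1 carries N6, one hydrogen and C7, and its remaining neighbour is the ring carbon that bears the dimethylamino group. C3 carries N5, one hydrogen and C2, and its remaining neighbour is a methylene group. The dimethylamino group stands next to C1, on a carbon that keeps all its bonds as drawn. C2 and C7 carry one hydrogen each and are joined by a double bond.

What must change between the two sides? Two bonds break, C3-N5 and N6-C1. The two nitrogen atoms leave as dinitrogen, and a six-membered carbon ring stays behind. C3-C2 rises to a double bond, C1-C7 rises to a double bond, and C7-C2 drops to a single bond. N5-N6 is drawn double in the reactant and triple in the product.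

As drawn, from left to right, this step is a retro-Diels-Alder loss of dinitrogen from the bridged adduct of an azine and an alkene or allene.

Where does the energy profile of this step come from? The saddle point and the minima on both sides were optimised at B3LYP-D3(BJ)/def2-SVP, and each further level below is a single point on those geometries. Two questions stay open. How high does the saddle point lie above the reactant? And how much energy separates the two sides of the step?

Unless the sentence names something else, read every energy as electronic energy at B3LYP-D3(BJ)/def2-SVP in the gas phase and every barrier as measured from the reactant at its lowest located minimum.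

The reactant `CN(C)[C@H]1C[C@H]2C=C[C@@H]1N=N2` faces a barrier that comes to 6.0 kcal/mol in electronic energy above the reactant at its lowest located minimum at B3LYP-D3(BJ)/def2-SVP in the gas phase. The step as a whole carries a reaction energy of -36.3 kcal/mol in electronic energy between the separate, relaxed molecules of the two sides at B3LYP-D3(BJ)/def2-SVP in the gas phase.

What does M06-2X/6-31G(d) make of these structures? This single point yields a barrier that comes to 9.3 kcal/mol in electronic energy above the reactant at its lowest located minimum at M06-2X/6-31G(d)//B3LYP-D3(BJ)/def2-SVP in the gas phase. For the two sides it returns a reaction energy of -34.2 kcal/mol in electronic energy between the separate, relaxed molecules of the two sides at M06-2X/6-31G(d)//B3LYP-D3(BJ)/def2-SVP in the gas phase. With B3LYP-D3(BJ)/def2-SVP as the reference, M06-2X/6-31G(d)//B3LYP-D3(BJ)/def2-SVP gives a barrier, counted from the reactant at its lowest located minimum, that is 3.3 kcal/mol higher, in electronic energy in the gas phase.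

The next question concerns the basis set: what comes out at M06-2X/6-311+G(d,p)? The calculation arrives at a barrier that comes to 9.2 kcal/mol in electronic energy above the reactant at its lowest located minimum at M06-2X/6-311+G(d,p)//B3LYP-D3(BJ)/def2-SVP in the gas phase. The two sides stand apart by a reaction energy of -38.7 kcal/mol in electronic energy between the separate, relaxed molecules of the two sides at M06-2X/6-311+G(d,p)//B3LYP-D3(BJ)/def2-SVP in the gas phase. With B3LYP-D3(BJ)/def2-SVP as the reference, M06-2X/6-311+G(d,p)//B3LYP-D3(BJ)/def2-SVP gives a barrier, counted from the reactant at its lowest located minimum, that is 3.2 kcal/mol higher, in electronic energy in the gas phase.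

Two further levels remain, each with a functional of its own. What does PBE0-D3(BJ)/def2-TZVP say? Here the step meets a barrier that comes to 9.1 kcal/mol in electronic energy above the reactant at its lowest located minimum at PBE0-D3(BJ)/def2-TZVP//B3LYP-D3(BJ)/def2-SVP in the gas phase. The step then carries a reaction energy of -31.3 kcal/mol in electronic energy between the separate, relaxed molecules of the two sides at PBE0-D3(BJ)/def2-TZVP//B3LYP-D3(BJ)/def2-SVP in the gas phase. With B3LYP-D3(BJ)/def2-SVP as the reference, PBE0-D3(BJ)/def2-TZVP//B3LYP-D3(BJ)/def2-SVP gives a barrier, counted from the reactant at its lowest located minimum, that is 3.1 kcal/mol higher, in electronic energy in the gas phase.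

And ωB97M-V/def2-TZVP? This last single point yields a barrier that comes to 10.3 kcal/mol in electronic energy above the reactant at its lowest located minimum at ωB97M-V/def2-TZVP//B3LYP-D3(BJ)/def2-SVP in the gas phase. For the two sides it has a reaction energy of -38.3 kcal/mol in electronic energy between the separate, relaxed molecules of the two sides at ωB97M-V/def2-TZVP//B3LYP-D3(BJ)/def2-SVP in the gas phase. With B3LYP-D3(BJ)/def2-SVP as the reference, ωB97M-V/def2-TZVP//B3LYP-D3(BJ)/def2-SVP gives a barrier, counted from the reactant at its lowest located minimum, that is 4.3 kcal/mol higher, in electronic energy in the gas phase.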